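The ring of atoms in which the bonds change is read from the reaction as drawn: `CC(=O)[C:6]#[N+:4][O-:7].CCS(=O)(=O)[C:9]#[N:2]>>CCS(=O)(=O)[c:9]1[o:7][n:4][c:6](C(C)=O)[n:2]1`. As drawn, from left to right, this step is a 1,3-dipolar cycloaddition of a nitrile oxide to a nitrile. At the saddle point the reacting atoms C6, N4, O7, C9 and N2 form a ring of five atoms. One molecule, `CC(=O)[C:6]#[N+:4][O-:7]`, is acetyl nitrile oxide. Its three reacting atoms lie in a chain from C6 through N4 to O7: C6 carries the acetyl group and is joined to N4 by a triple bond, N4 bears a formal positive charge, and O7, singly bonded to N4, bears a formal negative charge. The other molecule, `CCS(=O)(=O)[C:9]#[N:2]`, is ethanesulfonyl cyanide. Its two reacting atoms are those of the cyano group, C9 and N2, joined by a triple bond, with C9 attached to the sulfur of the ethylsulfonyl group. That sulfur also bears two oxygen atoms and an ethyl group. Two bonds form, both between the molecules: C6-N2 joins the carbon end of the nitrile oxide to the cyano nitrogen, and O7-C9 joins the oxygen end of the nitrile oxide to the cyano carbon. The triple bond C6-N4 becomes a double bond as drawn, and the triple bond N2-C9 does likewise. N4-O7 is drawn single on both sides of the arrow. The product, `CCS(=O)(=O)[c:9]1[n:2][c:6](C(C)=O)[n:4][o:7]1`, contains a new oxadiazole ring of five atoms; C6 now bears the acetyl group, C9 bears the ethylsulfonyl group, and the formal charges on N4 and O7 are gone. B3LYP-D3(BJ)/def2-SVP, gas phase, for energies, geometries and harmonic frequencies alike; in this class two molecules meet at the saddle point, and both barriers count from the separated molecules. Added here is the change in zero-point energy, the energy that a molecule's vibrations keep even at absolute zero. This reaction's barrier: 4.5 kcal/mol in electronic energy, 5.3 kcal/mol with zero-point energy; the correction is +0.8 kcal/mol. 56 reactions counted for the class: a median correction of +0.7 kcal/mol, four in five between +0.4 kcal/mol and +1.2 kcal/mol. For a further reaction of the class: its electronic barrier plus 0.7 kcal/mol, margin 0.5 kcal/mol: enough in at least four of five counted reactions. Here: 5.2 kcal/mol by the sum, 5.3 kcal/mol by the calculation: 0.1 kcal/mol apart, inside the margin.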